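Look at the reacting atoms as drawn, and at what sits on each: `C[N-:6][N+:1]#[C:7]C(F)(F)F.CO[C:8](C)=[CH2:4]>>CO[C@@:8]1(C)[C:7](C(F)(F)F)=[N:1][N:6](C)[CH2:4]1`. The step drawn here, read from left to right, is a 1,3-dipolar cycloaddition of a nitrile imine to an alkene.

Start with the left-hand molecule, `C[N-:6][N+:1]#[C:7]C(F)(F)F`. What sits at its two ends? N6 carries a methyl group and the formal negative charge; C7 carries a trifluoromethyl group. Between them stands N1, which carries the formal positive charge and no substituent. It is joined to N6 by a single bond and to C7 by a triple bond. The chain of reacting atoms in this molecule therefore runs N6, N1, C7: three atoms.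

Now the partner, `CO[C:8](C)=[CH2:4]`. Its double bond joins C8 to C4. C8 carries two groups, a methoxy group and a methyl group, while C4 is a methylene end with two hydrogens. This molecule has no formal charge.

Which atoms become bonded? Two bonds form: C7-C8 and N6-C4. The carbon with the trifluoromethyl group thus joins the carbon with the methoxy and methyl groups, and the nitrogen with the methyl group joins the methylene end. What becomes of the multiple bonds? C8-C4 drops to a single bond, and C7-N1 drops from a triple to a double bond.

What is new in the product, `CO[C@:8]1(C)[CH2:4][N:6](C)[N:1]=[C:7]1C(F)(F)F`? It has a five-membered ring of C8, C7, N1, N6 and C4, and neither nitrogen carries a formal charge. C7 bears the trifluoromethyl group and a double bond to N1, and N6 keeps its methyl group. C8 now bears four different groups and is a stereocentre as drawn.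

In this class two molecules meet at the saddle point; level, geometries and harmonic frequencies: B3LYP-D3(BJ)/def2-SVP; ideal gases, 298.15 K, 1 atm each; barriers count from the separated molecules. Added here are the changes in zero-point energy and thermal enthalpy and the entropy term, which is minus the temperature times the change in entropy. 7.1 kcal/mol in electronic energy, 22.0 kcal/mol in free energy: a correction of +14.9 kcal/mol. Two molecules become one unit at the saddle point, so free motion turns into vibration: the entropy term alone comes to +14.6 kcal/mol. 176 reactions counted for the class: a median correction of +13.2 kcal/mol, four in five between +12.5 kcal/mol and +14.3 kcal/mol; here it lies over that range. Among these reactions a correction of +13.2 kcal/mol brought the electronic barrier to the one in free energy, within a margin of 1.1 kcal/mol, in at least four cases in five. For this reaction the sum is 20.3 kcal/mol, the computed barrier 22.0 kcal/mol: a gap of 1.7 kcal/mol, outside the margin.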